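How high is the barrier here? I start from the drawing.

`CCCOc1ccc2n(C(C)=O)[cH:4][c:3](-[c:7]3[c:2](=[O:1])[nH]n(C(=O)c4ccc(OC)cc4)[c:10]3[CH3:6])[c:8]2[cH:9]1`

The structures and energies were produced by a neural network potential, OrbMol v2.

I read the left half first. A five-membered ring with one nitrogen is fused to a benzene ring. That nitrogen carries an acetyl group, and the benzene ring carries a propoxy group. C3, C4 and C8 all belong to the five-membered ring. Now the other half. A second five-membered ring holds two adjacent nitrogens. One of them carries a hydrogen. The other carries a benzoyl group with a methoxy group at the para position. C7, C2 and C10 all belong to this ring. A single bond, C3-C7, joins the two halves. Start and end are drawn alike, and no bond changes.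

No bond forms or breaks: this is a turn about the bond that joins two aromatic rings, through the flat form.

I list the four neighbours that must pass each other. Around C3-C7, C4 bears a hydrogen, C8 belongs to a fused ring, C2 bears a carbonyl oxygen and C10 bears a methyl group.

The drawing leaves me several questions. How far does the twist travel? Which edge meets which? How tight do the contacts get? Does the joining bond stretch? Does a ring angle open?

I take them in order. The twist about C3-C7 runs from about 45° through 5° at the transition state to about 50°. At the transition state C8 faces C2 and C4 faces C10. The dihedral angle C8-C3-C7-C10 measures -174° at the saddle.

I locate the atoms of the contacts next. H9 sits on the benzene ring, on the carbon bonded to C8, and H6 sits on the methyl group. On the edge where C8 faces C2, the closest contact at the transition state is H9···O1 at 2.01 Å. On the edge where C4 faces C10, the closest contact at the transition state is H4···H6 at 2.05 Å.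

Now I check the bond and the angle. C3-C7 moves from 1.46 Å before the turn to 1.47 Å in the transition state and to 1.46 Å after the turn. The angle C3-C7-C2 reads 127° at the saddle point, against 124° before the turn and 124° after the turn.

The shape is done, and I turn to the energies.

Numbers mean gas-phase electronic energy, measured from the starting minimum.

The path crosses a saddle point 4.5 kcal/mol above the start.

The barrier is that of one initial conformer.

I follow the path down the far side. The end lies at 0.5 kcal/mol against the start, which counts as level.

I add one note on the method.

The potential approximates ωB97M-V with def2-TZVPD.

The rings can line up in two ways, each with its own passage.

Only this passage was computed, not the one that brings C8 past C10.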